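Which bonds have to be made and broken in `C[S@@:5]([C@@H:4](C#N)[CH3:1])=[O:3]>>N#C[CH:4]=[CH2:1].C[S:5][OH:3]`?

H1-O3 has to be made, and H1-C1 and C4-S5 have to be broken. As drawn, from left to right, this step is a sulfoxide syn elimination. Let us take the structures one at a time and read each atom's neighbours off the drawing.

The reactant, `[CH3:1][C@H:4](C#N)[S@:5](C)=[O:3]`, has two different carbon groups on sulfur. S5 carries a methyl group, the oxygen O3 by a double bond as drawn, and C4. C4 bears one hydrogen, a cyano group, S5 and C1. C1 is a methyl carbon, and H1 is one of its three hydrogens. O3 bears nothing but S5. Both S5 and C4 are stereocentres, and the labelled drawing gives each its own configuration. The cyano group on C4 and the methyl group on S5 carry no atom labels, and none of their bonds changes.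

Now take the hydrogen. H1 leaves C1 and moves to O3, and in the same step C4-S5 breaks, which parts the sulfur from the carbon chain. At the saddle point the reacting atoms H1, O3, S5, C4 and C1 form a ring of five atoms.

Two molecules come out of the step. C1-C4 rises to a double bond in `[CH2:1]=[CH:4]C#N`, where C4 keeps its hydrogen and the cyano group and C1 now bears two hydrogens. S5-O3 drops to a single bond in `C[S:5][OH:3]`, where O3 now bears the former H1 and S5 keeps its methyl group.

On geometries from B3LYP-D3(BJ)/def2-SVP throughout: electronic energies in the gas phase, with barriers from the reactant at its lowest located minimum. Between B3LYP-D3(BJ)/def2-SVP and ωB97M-V/def2-TZVP this step's barrier moves by +14.0 kcal/mol: from 19.3 kcal/mol to 33.3 kcal/mol. Among the 48 steps of its class computed alike the median move is +12.1 kcal/mol; between +10.3 kcal/mol and +13.9 kcal/mol lie eight of ten: this step lies over the upper end of that span. In eight of ten or more of these steps the class's median, added to the barrier at B3LYP-D3(BJ)/def2-SVP, gave the barrier at ωB97M-V/def2-TZVP to within 1.8 kcal/mol: on a next step of the class computed alike allow for that much. For this step the sum is 31.4 kcal/mol and the barrier at ωB97M-V/def2-TZVP 33.3 kcal/mol: 1.9 kcal/mol apart, outside the allowance; taken as it is, the barrier at B3LYP-D3(BJ)/def2-SVP misses that at ωB97M-V/def2-TZVP by 14.0 kcal/mol; this step is one of the 48 steps counted.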